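Which bonds have to be made and broken in `CC[S:5]([CH2:7][CH3:2])=[N:4]S(=O)(=O)c1ccoc1>>[CH2:2]=[CH2:7].CC[S:5][NH:4]S(=O)(=O)c1ccoc1`? H2-N4 is the one new bond, while H2-C2 and C7-S5 are the two that break.

The step drawn here, read from left to right, is a syn elimination of a sulfilimine over five centres, the nitrogen taking the beta hydrogen, giving an alkene and a sulfenamide.

What stands on each side? The left side holds one molecule, the sulfilimine `CCS(CC)=NS(=O)(=O)c1ccoc1`. The right side holds two: the alkene `C=C`, which is ethene, and the sulfenamide `CCSNS(=O)(=O)c1ccoc1`.

Where do the named atoms sit on the left? S5 carries two ethyl groups and a double bond to N4. C7 is the methylene carbon of one of these ethyl groups, and C2 is the methyl carbon of the same group, with H2 among its three hydrogens.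

What does N4 carry? In the reactant N4 has no hydrogen, and its other substituent is a sulfonyl group, whose sulfur is bonded to a furan ring at a beta carbon of that ring.

What becomes of the two carbons and of the sulfur-nitrogen link? C2-C7, drawn single on the left, rises to a double bond, and C2 and C7 are the two ends of the ethene. The link between S5 and N4 is drawn double on the left and single on the right, where N4 bears the former H2 and S5 bears one ethyl group. No atom carries a formal charge on either side.

Energies, geometries and harmonic frequencies alike come from B3LYP-D3(BJ)/def2-SVP, gas phase; for both reaction energies the reactant side's energy is taken off the product side's: a difference between the separate, relaxed molecules of the two sides; the class is one in which one molecule becomes two. This step's reaction energy: 1.3 kcal/mol in electronic energy, -1.5 kcal/mol with zero-point energy; the correction is -2.8 kcal/mol. Every vibration keeps some energy even at absolute zero, its zero-point energy, and the correction is the change of that energy; where one molecule splits, some of its vibrations turn into translation and rotation of the two parts, which takes from the product side's zero-point energy.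

Class aside, over 8,900 computed steps in which one molecule becomes two, none larger than 27 non-hydrogen atoms, the correction has a median of -3.7 kcal/mol, and four in five lie between -5.0 kcal/mol and -2.4 kcal/mol; for a step whose class is not counted, that gives the rule by the count of molecules: electronic reaction energy less 3.7 kcal/mol, margin 1.3 kcal/mol. Within the class, over 95 counted steps, the correction has its median at -2.6 kcal/mol; -3.0 kcal/mol to -2.3 kcal/mol holds four of five; this step lies inside that range. On a further step of the class the estimate of the reaction energy with zero-point energy is its electronic reaction energy less 2.6 kcal/mol, with a margin of 0.4 kcal/mol (how far that range reaches from its median: at least four in five of the counted steps stay within that margin); such a margin covers the correction alone and says nothing of how accurate either reaction energy is.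

Worked on this step, the rule by the count of molecules gives -2.4 kcal/mol; the calculation has -1.5 kcal/mol; the two lie 0.9 kcal/mol apart, inside the count's margin of 1.3 kcal/mol. With the class known, 1.3 kcal/mol less 2.6 kcal/mol comes to -1.3 kcal/mol, which leaves 0.2 kcal/mol to the computed -1.5 kcal/mol, inside the class's margin of 0.4 kcal/mol; on this step the class's rule is the closer of the two. On the same geometries the more reliable ωB97M-V/def2-TZVP gives this step an electronic reaction energy of +7.1 kcal/mol. With zero-point energy that makes +4.3 kcal/mol, which is uphill, not downhill.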